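Bonds to make and break, with the step written out in front of me: `Fc1cc(F)cc(/[N:5]=[CH:1]/[CH:6]=[N+:8]=[N-:2])c1>>Fc1cc(F)cc(-[n:5]2[n:2][n:8][cH:6][cH:1]2)c1`.

The step drawn here, read from left to right, is a ring closure of an alpha-diazoimine to a 1,2,3-triazole.

One bond is new on the product side: N5-N2, which joins the imine nitrogen to the terminal nitrogen of the diazo group. No pair of bonded atoms comes apart, so no connection is gone outright; what is gone is double-bond character in places. The reactant is an open chain: N5 is double-bonded to C1, C1 is singly bonded to C6, and C6 carries the diazo group, with a formal plus charge on N8 and a formal minus charge on N2. The product is a neutral molecule with no formal charges, built on a five-membered ring of three nitrogens and two carbons. Drawn with localised bonds, N5-C1 drops to a single bond and C1-C6 rises to a double bond, while the carbon-nitrogen double bond of the diazo group becomes a single bond. As for what sits at the reacting atoms, N5 carries a phenyl ring with two fluorines, each meta to the carbon attached to N5. C1 and C6 each hold one hydrogen. N2 has no substituent in the reactant, and in the product it stands in the ring next to N5.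

The class is one in which one molecule becomes another; the geometries, the harmonic frequencies and the energies all come from one level, B3LYP-D3(BJ)/def2-SVP in the gas phase; both reaction energies are taken between the reactant and the product, each at its lowest located minimum, the reactant side's energy being taken off the product side's. The correction of this step is +2.2 kcal/mol: its reaction energy is -16.8 kcal/mol in electronic energy and -14.6 kcal/mol with zero-point energy. Zero-point energy is what vibrations hold even at absolute zero; the number of molecules stays the same, so no free motion is traded for vibration: the correction comes from vibrations that have grown stiffer or softer. Leaving the class aside and counting all 14,077 computed steps in which one molecule becomes another, none larger than 26 non-hydrogen atoms, the correction has a median of 0.0 kcal/mol, and four in five lie between -0.9 kcal/mol and +1.8 kcal/mol; where no class is known, nothing is added to the electronic reaction energy; keep a margin of 1.8 kcal/mol. Counting this class alone, 92 steps give a median correction of +2.1 kcal/mol, four in five between +1.8 kcal/mol and +2.5 kcal/mol; this step's own correction lies inside that range. The reaction energy with zero-point energy of a further step of this class is estimated by its electronic reaction energy plus 2.1 kcal/mol, the margin being 0.4 kcal/mol, as far as that range reaches from the median; the two margins come from how far the corrections scatter; the error of the level itself is in neither. This step by the coarser rule: -16.8 kcal/mol unchanged, against -14.6 kcal/mol from the calculation, a gap of 2.2 kcal/mol, outside that rule's margin of 1.8 kcal/mol. With the class's median instead, -16.8 kcal/mol plus 2.1 kcal/mol makes -14.7 kcal/mol, 0.1 kcal/mol away from the computed -14.6 kcal/mol, inside the class's margin of 0.4 kcal/mol; the nearer estimate is the class's.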